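`C[C:6](C)=[CH2:4].[H]/[N:7]=[C:2](/O)[CH3:8]`

Six atoms make up the ring in which the bonds change at the saddle point: C6, C4, H8, C8, C2 and N7. The two molecules that meet are the alkene `C[C:6](C)=[CH2:4]` and the imidic acid `[H]/[N:7]=[C:2](/O)[CH3:8]`, and what leaves the step is `C[C:6](C)([NH:7][C:2](O)=[CH2:8])[CH3:4]`. Read from the drawn structures, two bonds form, C6-N7 and C4-H8, and one bond, C8-H8, breaks. The hydrogen H8 passes from the methyl carbon C8 to the methylene end C4 of the alkene, while N7 attaches to the carbon C6 that bears the two methyl groups. Around the ring the multiple bonds change places: C6-C4 drops to a single bond, N7-C2 drops to a single bond, and C2-C8 rises to a double bond. The hydroxyl group on C2 and the hydrogen on N7 stay where they are.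

The saddle point and the minima on both sides were optimised at B3LYP-D3(BJ)/def2-SVP in the gas phase; the other levels are single points on those structures. Two questions are open for this case. How high is the barrier at each level? By how much does the number differ from that of the geometry's own level?

On the convention, barriers are counted from the separated molecules; unless something else is named they are given in electronic energy, in the gas phase, at B3LYP-D3(BJ)/def2-SVP. At the level of the optimisation the step has a 35.1 kcal/mol barrier in electronic energy above the separated molecules at B3LYP-D3(BJ)/def2-SVP in the gas phase. The single points on the same stationary structures yield a 43.3 kcal/mol barrier in electronic energy above the separated molecules at M06-2X/def2-TZVP//B3LYP-D3(BJ)/def2-SVP in the gas phase. The third level assigns the step a 43.9 kcal/mol barrier in electronic energy above the separated molecules at ωB97M-V/def2-TZVP//B3LYP-D3(BJ)/def2-SVP in the gas phase.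

Set against the geometry's own level, going from B3LYP-D3(BJ)/def2-SVP to M06-2X/def2-TZVP//B3LYP-D3(BJ)/def2-SVP, in electronic energy in the gas phase, raises the barrier, counted from the separated molecules, by 8.1 kcal/mol. For the remaining level, going from B3LYP-D3(BJ)/def2-SVP to ωB97M-V/def2-TZVP//B3LYP-D3(BJ)/def2-SVP, in electronic energy in the gas phase, raises the barrier, counted from the separated molecules, by 8.7 kcal/mol.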